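How high is the barrier in this sulfur step, and what does its transition state look like?

Good question, and let us start with what the forecaster could see, and what not. It saw the structures, the bonds that change, the level, the medium and what was asked. It saw no number of the calculation. You can stand where it stood. Here is the step as drawn: `C[S:6][O:1][C:7](C)(C)[C:2]#[C:8]C1CCC1>>C[S@@:6](=[O:1])[C:8](C1CCC1)=[C:2]=[C:7](C)C`.

The step drawn here, read from left to right, is a [2,3]-sigmatropic rearrangement of a propargylic sulfenate to an allenyl sulfoxide.

Read the left side atom by atom. A methyl group is attached to S6, S6 is bonded to O1, and O1 is bonded to C7. C7 carries two methyl groups and is joined to C2. C2 is triple-bonded to C8, and C8 bears the cyclobutyl group. On the right side, S6 is bonded to C8 and doubly bonded to O1, while C8, C2 and C7 form a chain of two cumulated double bonds. So C8-S6 forms and C7-O1 breaks. In the drawing, C2-C7 rises to a double bond, O1-S6 rises to a double bond, and the C8-C2 triple bond drops to a double bond. The reacting atoms S6, O1, C7, C2 and C8 make up a ring of five atoms at the transition state.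

Now follow the forecaster from those structures. The forecaster reasoned that the two methyl groups would support C7 as C7-O1 stretched. It expected that support to help the barrier, and it expected the five-membered arrangement of the reacting atoms to help too. It guessed a figure for the barrier on that footing. The forecaster argued that a weak sulfur-oxygen single bond and an alkyne would give way to a strong sulfinyl bond and an allene. From that it concluded that the transition state would be early. An early transition state should have C7-O1 stretched and C8-S6 still long, and the forecaster guessed a length for each.

Let us take the calculation one question at a time, beginning with the geometry. Where do the two bonds stand? For the bond that breaks, the calculation has C7-O1 at 1.45 Å at the reactant end of the path and C7-O1 at 2.00 Å at the transition state. The forecast of 1.95 Å for C7-O1 turned out 0.05 Å too short, which counts as a hit.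

The bond that forms comes next, and the optimised structures have C8-S6 at 1.86 Å at the product end of the path and C8-S6 at 2.37 Å at the transition state. The forecast of 2.45 Å for C8-S6 turned out 0.08 Å too long, which counts as a hit.

What kind of path joins the two ends? The path has a single stage, and the saddle point has a single imaginary frequency of 239i cm-1. C7-O1 makes up 56% of the stretching of the two forming and breaking bonds in the imaginary mode, and C8-S6 makes up 44% of the stretching of the two forming and breaking bonds in the imaginary mode.

Now we can ask about energies. Here the level is ωB97M-V/def2-TZVP//B3LYP-D3(BJ)/def2-SVP in the gas phase, energies are told in electronic energy and a barrier is measured from the reactant at its lowest located minimum, save where something else is named. Between the two ends of the path, the calculation has a reaction energy of -1.3 kcal/mol between the reactant and the product, each at its lowest located minimum, in electronic energy at ωB97M-V/def2-TZVP//B3LYP-D3(BJ)/def2-SVP in the gas phase.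

Going from the gas phase to the SMD (solvation model based on density) continuum model of acetonitrile at B3LYP-D3(BJ)/def2-SVP, in electronic energy, moves the barrier, counted from the reactant at its lowest located minimum, by 0.2 kcal/mol: the two values count as about the same. Going from the gas phase to the SMD (solvation model based on density) continuum model of toluene at B3LYP-D3(BJ)/def2-SVP, in electronic energy, moves the barrier, counted from the reactant at its lowest located minimum, by 0.0 kcal/mol: the two values count as about the same.

Now for the height of the climb itself: level after level on the same structures (the saddle point and the minima on both sides, from B3LYP-D3(BJ)/def2-SVP), the barrier in electronic energy above the reactant at its lowest located minimum in the gas phase reads 19.0 kcal/mol at B3LYP-D3(BJ)/def2-SVP, 23.5 kcal/mol at M06-2X/def2-TZVP, 15.2 kcal/mol at PBE0-D3(BJ)/def2-TZVP, 23.7 kcal/mol at ωB97X-D/6-311+G(d,p) and 21.6 kcal/mol at ωB97M-V/def2-TZVP. The blind forecast of 20.0 kcal/mol for the barrier in electronic energy above the reactant at its lowest located minimum at ωB97M-V/def2-TZVP//B3LYP-D3(BJ)/def2-SVP in the gas phase turned out 1.6 kcal/mol too low, which counts as a hit.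

That leaves the look of the transition state, and for this we need charges and bond orders. Charges are IAO charges and bond orders are Wiberg bond orders in the IAO basis, at B3LYP-D3(BJ)/def2-SVP.

Start with the atoms around the ring. Oxygen goes from -0.51 e on O1 at the reactant end of the path to -0.70 e on O1 at the transition state. Sulfur goes from 0.32 e on S6 at the reactant end of the path to 0.66 e on S6 at the transition state. The two carbon ends read 0.23 e on C7 at the reactant end of the path and 0.16 e on C7 at the transition state, and then -0.06 e on C8 at the reactant end of the path and -0.07 e on C8 at the transition state.

Then come the bonds. The two that are drawn as forming and breaking stand at a bond order of 0.35 for C8-S6 and a bond order of 0.37 for C7-O1. The three others in the ring stand at a bond order of 1.38 for C2-C7, a bond order of 1.14 for O1-S6 and a bond order of 2.32 for C8-C2.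

How far along is that? C8-S6 has made 44% of its change in bond order, and C7-O1 has made 60% of its change in bond order. The two forming and breaking bonds have made 52% of their change in bond order on average, with a synchronicity of 0.85 at the transition state. The blind forecast that the transition state would be early does not hold: this is a central transition state.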